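`C/[N:9]=[C:3](\C(F)(F)F)[O:8][c:7]1ccc(-c2ccco2)cc1>>C[N:9]([C:3](C(F)(F)F)=[O:8])[c:7]1ccc(-c2ccco2)cc1`

`C/[N:9]=[C:3](\C(F)(F)F)[O:8][c:7]1ccc([N+](=O)[O-])cc1>>C[N:9]([C:3](C(F)(F)F)=[O:8])[c:7]1ccc([N+](=O)[O-])cc1`

The pair shown is made of two reactions of a single class: from left to right as drawn, a Chapman rearrangement each time.

The single change between the two structures is one ring substituent: the 2-furyl member bears a furan ring, bonded through the carbon next to its oxygen, at the position where the nitro member bears a nitro group. On the left-hand side of each reaction stands an aryl imidate: the ring carbon C7 is bonded to O8, O8 to C3, and C3, which bears the trifluoromethyl group, is double-bonded to N9, which bears a methyl group. On the right-hand side stands a tertiary amide, an isomer of the left-hand side, in which N9 bears the ring, the methyl group and the carbonyl carbon C3. In both members the right-hand side has the new bond C7-N9, and C7-O8 is lost; C3-N9 drops to a single bond, and O8-C3 rises to a double bond. The changed group stands on the ring carbon para to C7 on both sides: it is further off, bonded to no atom whose bonds change and to no neighbour of one.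

Both reaction energies are defined alike: the difference between the reactant and the product, each at its lowest located minimum, with the left-hand side subtracted; reactants and products keep the structures optimised at B3LYP-D3(BJ)/def2-SVP, where their harmonic frequencies are computed as well; reaction energies are ranked with their signs, the more negative being the lower, and not ranked at 1.0 kcal/mol or less apart; the level B3LYP-D3(BJ)/def2-SVP and the gas phase are common to the four reaction energies; in the free energies the temperature is 298.15 K and each molecule is an ideal gas at 1 atm. In electronic energy the reaction energy of the 2-furyl member is -21.8 kcal/mol and that of the nitro member -19.8 kcal/mol; the difference comes to 2.0 kcal/mol, and the lower value belongs to the 2-furyl member. For the reaction energy in free energy the calculation returns -20.4 kcal/mol for the 2-furyl member and -19.1 kcal/mol for the nitro member: the 2-furyl member is lower in reaction energy by 1.3 kcal/mol. On paper, the nitro member's reaction forwards and the 2-furyl member's backwards add up to an exchange, whose energy is the nitro member's reaction energy less the 2-furyl member's. On going from electronic energy to free energy the reaction energy of the 2-furyl member shifts by +1.4 kcal/mol, the one of the nitro member by +0.7 kcal/mol; with its sign, the difference is +2.0 kcal/mol before and +1.3 kcal/mol after the change, 0.7 kcal/mol apart. For 178 pairs from 132 reactions of the class, the median sizes are 1.0 kcal/mol for the shift of a reaction energy and 0.5 kcal/mol for the change of a difference; in eight pairs out of ten the change stays at 0.9 kcal/mol or less; of 67 pairs with a lower member in electronic energy, that member is still the lower in free energy in 55, the other one in none, and the call is too close in 12; this pair is part of that count. Looking ahead to the next pair of this class, take the difference as it stands in electronic energy and use that value in free energy: eight pairs out of ten stay within 0.9 kcal/mol; in 55 of the 67 ranked pairs the lower member stays the same; one reaction energy alone shifts by 1.0 kcal/mol in the median, at least double the 0.5 kcal/mol of a difference; the counts compare one setting with the other and give no verdict on the harmonic treatment. In this pair the difference changes by 0.7 kcal/mol, within the rule's 0.9 kcal/mol; the 2-furyl member stays the lower member, in electronic energy and in free energy.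

How often such an estimate holds was counted on some computed cases of the class; for further cases it may hold less often.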